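On seeing `O=C(C(F)(F)F)[C:7]([CH:3]=[CH2:9])=[N+:2]=[N-:1]>>O=C(C(F)(F)F)[C:7]1=[CH:3][CH2:9][N:1]=[N:2]1`, the forecaster thought that N1 would attack C9 and that the vinyl arm would close onto the diazo group. The step drawn here, read from left to right, is a 1,5-electrocyclisation of a vinyldiazo compound to a 3H-pyrazole. The product `O=C([C:7]1=[CH:3][CH2:9][N:1]=[N:2]1)C(F)(F)F` carries a five-membered ring, and the trifluoroacetyl group stands on a ring carbon. Read off the drawn structures, C9-N1 is the new bond, C3-C7 rises to a double bond, and C9-C3 and C7-N2 drop to single bonds.

The forecaster reasoned that the electrons would shift in one concerted event. It argued that the closure should need no charge separation beyond what the diazo group already carries. Bending the conjugated chain into a ring-like shape would still cost some energy and some conjugation. The trifluoroacetyl group was expected to pull electron density out of the diazo unit and to spread the negative charge on N1 into the carbonyl. That should make N1 a weaker nucleophile toward C9 and should push the barrier up somewhat. The forecaster assumed that the carbonyl would keep its conjugation with the chain through the transition state and that it would stay clear of the closing ring. It concluded that the barrier would depend mainly on the cost of bending the chain and of partly forming the carbon-nitrogen bond. A strong driving force toward the new ring was expected to set the electrons moving before the atoms came close. The forecaster inferred that the forming bond would still be well beyond its final length at the transition state. It judged that the transition state would lie centrally, between the open chain and the formed bond.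

For the energies, energies are given in electronic energy with zero-point energy at ωB97M-V/def2-TZVP//B3LYP-D3(BJ)/def2-SVP in the gas phase, unless something else is named, and a barrier is counted from the reactant at its lowest located minimum. The saddle point has a single imaginary frequency of 527i cm-1, and the path has a single stage. For the step as a whole the calculation yields a -4.3 kcal/mol reaction energy in electronic energy with zero-point energy between the separate, relaxed molecules of the two sides at ωB97M-V/def2-TZVP//B3LYP-D3(BJ)/def2-SVP in the gas phase. The climb to the saddle point comes out as a barrier in electronic energy with zero-point energy above the reactant at its lowest located minimum at ωB97M-V/def2-TZVP//B3LYP-D3(BJ)/def2-SVP in the gas phase that comes to 28.3 kcal/mol. The blind forecast of 20.0 kcal/mol for the barrier in electronic energy with zero-point energy above the reactant at its lowest located minimum at ωB97M-V/def2-TZVP//B3LYP-D3(BJ)/def2-SVP in the gas phase lies 8.3 kcal/mol under the calculated value.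

Now the forming bond. The optimised structure of the transition state has C9-N1 at 2.11 Å at the transition state. The forecast of 2.15 Å for C9-N1 is 0.04 Å longer than the calculated value and counts as a hit. The step then ends with C9-N1 at 1.47 Å at the product end of the path.

For the bonding, by bond order is meant the Wiberg bond order in the IAO basis, by charge the IAO charge, at B3LYP-D3(BJ)/def2-SVP. On the carbon side of the new bond stand a charge of -0.30 e on C9 at the reactant end of the path and a charge of -0.31 e on C9 at the transition state. On the nitrogen side stand a charge of -0.03 e on N1 at the reactant end of the path and a charge of -0.05 e on N1 at the transition state. The saddle point shows C9-N1 with a bond order of 0.49, and C9-N1 has covered 45% of the way to its product bond order. The remaining changing bonds include C3-C7 with a bond order of 1.39, C9-C3 with a bond order of 1.43 and N2-N1, which is drawn double on both sides but changes in its computed order, with a bond order of 2.13. As to the position of the saddle point along the path, the blind forecast that the transition state would be central holds: the transition state is central.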